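Where do the frontier orbitals lie for the two molecules of this reaction, `FC(F)[C:6]#[N+:5][CH2-:3].C1CC[C:1](=[O:2])C1>>FC(F)[C:6]1=[N:5][CH2:3][O:2][C:1]12CCCC2`? Partner A is `[CH2-:3][N+:5]#[C:6]C(F)F`, which bears C3, N5 and C6, and partner B is `[O:2]=[C:1]1CCCC1`, which bears C1 and O2. As drawn, from left to right, this step is a 1,3-dipolar cycloaddition of a nitrile ylide to a carbonyl group. Partner A has the HOMO of partner A at -6.3 eV at B3LYP-D3(BJ)/def2-SVP and the LUMO of partner A at -1.1 eV at B3LYP-D3(BJ)/def2-SVP. Partner B has the HOMO of partner B at -6.6 eV at B3LYP-D3(BJ)/def2-SVP and the LUMO of partner B at -0.6 eV at B3LYP-D3(BJ)/def2-SVP. Two pairings of a filled with an empty orbital are open, and what has to be known is whether either of them stands apart. The gap from the HOMO of partner A to the LUMO of partner B at B3LYP-D3(BJ)/def2-SVP, 5.7 eV, and the gap from the HOMO of partner B to the LUMO of partner A at B3LYP-D3(BJ)/def2-SVP, 5.5 eV, are about the same. Which partner gives electrons is a question to carry along to the saddle point.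

Now the structures. The reacting chain of partner A runs C3, N5, C6. C3 is a methylene end with a formal negative charge, N5 has a formal positive charge, and C6 is triple-bonded to N5 and bears the difluoromethyl group. Partner B is a five-membered ring. Its carbonyl group consists of C1 and O2, and C1 has two ring methylene groups as neighbours. Two new bonds form, C6-C1 and C3-O2, so a ring closes. C1-O2 drops to a single bond, and N5-C6 drops from a triple to a double bond.

By bond order is meant the Wiberg bond order in the IAO basis, by charge the IAO charge, at B3LYP-D3(BJ)/def2-SVP. What has to be settled next? Does the path stop at an intermediate between its two ends? The path has a single stage. How long are the new bonds at the saddle point? The optimised structure has 2.16 Å for C6-C1 and 2.22 Å for C3-O2 at the transition state. For comparison, the path closes with C6-C1 at 1.52 Å at the product end of the path and C3-O2 at 1.42 Å.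

How far has each new bond come in bond order? C6-C1 has made 37% of its change in bond order at the transition state, and C3-O2 has made 23% of its change in bond order. On average the two forming bonds stand at 30% of their change in bond order. What of the carbonyl bond and of C3-N5? The same structure has C1-O2 with a bond order of 1.57 and C3-N5 with a bond order of 1.55. Where on the path does the saddle point lie? The saddle point is early.

The question carried along can now be answered: which partner gives electrons? Partner A has given up 0.21 e of charge at the transition state, and partner B has taken up 0.21 e of charge at the transition state.

That leaves the energies. The setting, unless another is named: electronic energy, ωB97M-V/def2-TZVP//B3LYP-D3(BJ)/def2-SVP, the gas phase, with a barrier measured from the complex of the two partners. How high is the pass? The step costs a barrier of 15.0 kcal/mol above the complex of the two partners, in electronic energy at ωB97M-V/def2-TZVP//B3LYP-D3(BJ)/def2-SVP in the gas phase. And where does the step end? The path finishes with a -50.3 kcal/mol reaction energy between the minima at the two ends of the path, in electronic energy at ωB97M-V/def2-TZVP//B3LYP-D3(BJ)/def2-SVP in the gas phase.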